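On seeing `C=CC(=C)C(=O)CO` drawn next to its two fragments, the forecaster thought of a hydrogen handed round a ring. The reaction as labelled is `C=C[C:6]([C:5](=O)[CH2:9][OH:4])=[CH2:1]>>[O:4]=[CH2:9].C=C[C:6](=[C:5]=O)[CH3:1]`. Read off the drawing, the hydroxyl hydrogen H4 leaves O4 and ends up on the methylene carbon C1, and the link between the carbinol carbon C9 and the carbonyl carbon C5 is cut. The pieces left over are `[CH2:9]=[O:4]`, built from C9 and O4, and the ketene `C=C[C:6]([CH3:1])=[C:5]=O`, which carries a vinyl group and the new methyl group on C6. The reacting atoms H4, O4, C9, C5, C6 and C1 close a ring of six at the transition state.

The forecaster reasoned that cutting a carbon-carbon single bond next to a carbonyl group and turning a ketone into a ketene would cost a good deal of energy. It reasoned further that a hydrogen passed from oxygen to an alkene carbon should meet a high intrinsic barrier, since the hydrogen would have to go through a bent bridging arrangement and would land on a carbon that it thought only weakly nucleophilic. Some relief was expected from the vinyl group on C6, which the forecaster mistakenly thought would spread out the allylic character developing in the transition state; C6 is the middle carbon of that allyl unit, so the vinyl group is only cross-conjugated with it. The forecaster thought that the carbonyl oxygen would draw electron density to itself as the ketene forms, and that this would ease the cleavage. From these costs and reliefs the forecaster inferred its figure for the barrier.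

On the geometry, the forecaster argued that heavy bond breaking in a step it expected to cost energy overall should push the transition state past the midpoint of the path. The carbon-carbon bond was expected to be stretched beyond a normal single bond but still not severed. The hydrogen should sit roughly midway between oxygen and carbon.

Now to what the optimised structures show, starting with the bond that is cut. The starting molecule has C9-C5 at 1.54 Å at the reactant end of the path, and the saddle point has C9-C5 at 1.92 Å at the transition state. For this distance, the forecast of 2.05 Å for C9-C5 came out 0.13 Å too long, which counts as a hit. The hydrogen comes next. It sets out with O4-H4 at 0.97 Å at the reactant end of the path, and on the way across the ring the structure shows O4-H4 at 1.38 Å at the transition state and C1-H4 at 1.24 Å. The forecast of 1.42 Å for C1-H4 came out 0.18 Å too long. In the finished ketene the methyl group has C1-H4 at 1.10 Å at the product end of the path.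

Distances are one way of judging how far each bond has come; bond orders are another. A word on definitions: the bond orders are of Wiberg's kind, in the IAO basis and the charges are IAO charges, at B3LYP-D3(BJ)/def2-SVP. Counted that way, C1-H4 stands at 62% of its change in bond order at the transition state, and O4-H4 stands at 65% of its change in bond order. For the bond between the two carbons, C9-C5 stands at 49% of its change in bond order. Across the set, on average the three forming and breaking bonds stand at 59% of their change in bond order. The calculation also returns a synchronicity of 0.92 at the transition state, and the path has a single stage. As to where the saddle point lies on the path, the blind forecast that the transition state would be late does not hold: the saddle point is central.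

That leaves the height of the climb. The convention for the energies: barriers are counted from the minimum at the reactant end of the path; unless something else is named they are given in electronic energy, in the gas phase, at ωB97M-V/def2-TZVP//B3LYP-D3(BJ)/def2-SVP. The two ends of the path are separated by a reaction energy in electronic energy between the minima at the two ends of the path at ωB97M-V/def2-TZVP//B3LYP-D3(BJ)/def2-SVP in the gas phase that comes to 15.6 kcal/mol. The geometry level itself yields a barrier of 44.5 kcal/mol in electronic energy above the minimum at the reactant end of the path at B3LYP-D3(BJ)/def2-SVP in the gas phase. A second functional on the same geometries returns a barrier of 51.4 kcal/mol in electronic energy above the minimum at the reactant end of the path at M06-2X/def2-TZVP//B3LYP-D3(BJ)/def2-SVP in the gas phase. The reference value is a barrier of 50.9 kcal/mol in electronic energy above the minimum at the reactant end of the path at ωB97M-V/def2-TZVP//B3LYP-D3(BJ)/def2-SVP in the gas phase. The blind forecast of 45.0 kcal/mol for the barrier in electronic energy above the minimum at the reactant end of the path at ωB97M-V/def2-TZVP//B3LYP-D3(BJ)/def2-SVP in the gas phase came out 5.9 kcal/mol too low.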